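What sits on the reacting atoms of `O=[S:4]1(=O)[CH2:1][C:3](c2ccco2)=[CH:9][C@H:5]1c1ccccc1`? The five-membered ring holds the sulfur S4, with its two oxygens, between C1 and C5. C1 is a methylene end and C5 bears a phenyl group. C3 bears a furyl group and is double-bonded to C9, which is joined to C5.

What changes? Drawn in full, the reaction is `O=[S:4]1(=O)[CH2:1][C:3](c2ccco2)=[CH:9][C@H:5]1c1ccccc1>>O=[S:4]=O.c1ccc(/[CH:5]=[CH:9]/[C:3](c2ccco2)=[CH2:1])cc1`.

As drawn, from left to right, this step is a cheletropic loss of sulfur dioxide from a 3-sulfolene to a diene.

C1-S4 and C5-S4 break. C1-C3 rises to a double bond, C9-C5 rises to a double bond, and C3-C9 drops to a single bond.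

What should the substituents do to the barrier? The forecaster reasoned that C5 would gain partial radical or allylic character, and that the phenyl group on it would stabilize that character and lower the barrier relative to an unsubstituted ring. The furyl group on C3 was thought to do little to the barrier directly.

What should the energy balance be? The forecaster expected the reaction to cost electronic energy, since two strong carbon-sulfur bonds would be traded for one new carbon-carbon pi bond. It expected that cost to be smaller than for the parent ring, because the diene would be conjugated with both aryl groups.

How high is the barrier? What follows is electronic energy at ωB97M-V/def2-TZVP on geometries from B3LYP-D3(BJ)/def2-SVP in the gas phase wherever nothing else is named, with each barrier counted from the reactant at its lowest located minimum. The calculation finds a barrier in electronic energy above the reactant at its lowest located minimum at ωB97M-V/def2-TZVP//B3LYP-D3(BJ)/def2-SVP in the gas phase that comes to 30.0 kcal/mol. The blind forecast of 30.0 kcal/mol for the barrier in electronic energy above the reactant at its lowest located minimum at ωB97M-V/def2-TZVP//B3LYP-D3(BJ)/def2-SVP in the gas phase came out exactly right, which counts as a hit.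

What do the other kinds of energy say? Next comes a barrier in electronic energy with zero-point energy above the reactant at its lowest located minimum at ωB97M-V/def2-TZVP//B3LYP-D3(BJ)/def2-SVP in the gas phase that comes to 28.4 kcal/mol. Beside it stands a barrier in enthalpy above the reactant at its lowest located minimum at ωB97M-V/def2-TZVP//B3LYP-D3(BJ)/def2-SVP in the gas phase that comes to 28.6 kcal/mol. The step then has a barrier in free energy (harmonic, 1 atm) above the reactant at its lowest located minimum at ωB97M-V/def2-TZVP//B3LYP-D3(BJ)/def2-SVP in the gas phase that comes to 27.8 kcal/mol.

The treatment of low modes after Grimme gives each vibration an entropy between that of a harmonic oscillator and that of a free rotor, closer to the rotor the softer the vibration, while zero-point energy and enthalpy stay harmonic. With that treatment the step has a barrier in free energy (low modes after Grimme, 1 atm) above the reactant at its lowest located minimum at ωB97M-V/def2-TZVP//B3LYP-D3(BJ)/def2-SVP in the gas phase that comes to 28.0 kcal/mol.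

What of the standard state? The harmonic treatment gives a barrier in free energy (harmonic, 1 M) above the reactant at its lowest located minimum at ωB97M-V/def2-TZVP//B3LYP-D3(BJ)/def2-SVP in the gas phase that comes to 27.8 kcal/mol. The treatment of soft vibrations gives a barrier in free energy (low modes after Grimme, 1 M) above the reactant at its lowest located minimum at ωB97M-V/def2-TZVP//B3LYP-D3(BJ)/def2-SVP in the gas phase that comes to 28.0 kcal/mol.

Where else can the count begin? The path has a minimum of its own at the reactant end. Taken from that point, the step has a barrier in electronic energy above the minimum at the reactant end of the path at ωB97M-V/def2-TZVP//B3LYP-D3(BJ)/def2-SVP in the gas phase that comes to 28.8 kcal/mol.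

Where does the step lead? The path closes with a reaction energy of 12.0 kcal/mol in electronic energy between the minima at the two ends of the path at ωB97M-V/def2-TZVP//B3LYP-D3(BJ)/def2-SVP in the gas phase. The geometry method on its own gives a reaction energy of -1.0 kcal/mol in electronic energy between the minima at the two ends of the path at B3LYP-D3(BJ)/def2-SVP in the gas phase. The step also has a reaction energy of 17.7 kcal/mol in electronic energy between the separate, relaxed molecules of the two sides at ωB97M-V/def2-TZVP//B3LYP-D3(BJ)/def2-SVP in the gas phase. The blind forecast of 10.0 kcal/mol for the reaction energy in electronic energy between the separate, relaxed molecules of the two sides at ωB97M-V/def2-TZVP//B3LYP-D3(BJ)/def2-SVP in the gas phase came out 7.7 kcal/mol too low.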